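The question is how high the barrier of the step `c1c([C@H]2CC[C@@H](C(N)=O)[N:4]2CCC[CH2:5][Br:6])c(cc(c1)OCc1c(cccc1)F)F>>C1[C@@H]([N+:4]2([C@H](C(N)=O)C1)CCC[CH2:5]2)c1c(cc(OCc2ccccc2F)cc1)F.[Br-:6]` stands and how long N4-C5 and C5-Br6 are at its transition state.

The forecaster reasoned that two neutral ends would have to give a cation and an anion, with only the attraction inside the ion pair to pay for that separation. It expected a late, strongly polarised transition state. The forecaster thought the short tether would bend nitrogen, carbon and bromine away from a straight line at some cost. It reasoned that the fluoroaryl and amide groups would draw electron density from N4 and make it a weaker nucleophile. It also pictured N4 as hemmed in by its two neighbouring ring carbons. The forecaster expected the large polarisable framework to offset part of that cost. It thought the amide or aryl hydrogens might reach the departing bromide and lower the barrier. It judged that a weaker version of that contact might favour the reactant too. The forecaster concluded with one figure for the barrier from these opposing effects. It expected the carbon-bromine bond to be strongly stretched at the saddle point. It reasoned that N4 and C5 should sit close there because the tether would favour close approach and the transition state should be late.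

In kind, the step is a ring closure in which an amine expels bromide from its own chain. N4-C5 forms and C5-Br6 breaks. In the product N4 carries a formal positive charge, and the bromine stands apart as bromide.

The neural network potential OrbMol v2 gave the geometries and energies. Barriers start from the reactant-side minimum, as gas-phase electronic energy, save where noted.

The climb for this closure comes out as a barrier that comes to 32.1 kcal/mol. The blind guess of 25.0 kcal/mol for the barrier lies 7.1 kcal/mol under the calculated value. For the step as a whole, the computation shows a reaction energy that comes to 7.4 kcal/mol between the path's two minima, where the products lie together as an ion pair. The barrier rests on a single starting conformer.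

Now the geometry. Bond orders are Wiberg's, by GFN2-xTB. The saddle point has C5-Br6 with a bond order of 0.54 at the saddle, beside N4-C5 with a bond order of 0.33.

For the bond that breaks, the computed structures give C5-Br6 measuring 1.96 Å at the path's reactant end. Next to this value comes C5-Br6 measuring 2.51 Å at the saddle. The guess of 2.55 Å for C5-Br6 is 0.04 Å longer than the calculated value.

For the bond that forms, the optimised structures give N4-C5 at 1.52 Å at the end of the path. Opposite this value stands N4-C5 measuring 2.04 Å in the transition structure. The forecast of 2.05 Å for N4-C5 is 0.01 Å longer than the calculated value. The potential imitates ωB97M-V with def2-TZVPD. The reaction energy is uphill only because nothing solvates the ions in the gas phase: in a polar solvent such a ring closure runs downhill, to the ammonium salt.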